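`[CH:3]#[N+:5][O-:9].COC(=O)[C:2](Br)=[CH2:7]`

The forecaster had the drawn structures, the list of bonds that change, and the kind of energy that was asked for. It had no geometry, no charge and no energy from the calculation. What the drawings show is a three-atom unit C3, N5, O9 meeting a carbon-carbon double bond, and partner A is `[CH:3]#[N+:5][O-:9]`, which bears C3, N5 and O9, and partner B is `[CH2:7]=[C:2](Br)C(=O)OC`, which bears C2 and C7. In partner B, C2 carries the bromine atom and the ester group, while C7 is a methylene end. The bond C3-C2 forms and the bond O9-C7 forms, and the reacting atoms make up a ring of five at the transition state. In the product C2 has four substituents other than hydrogen: bromine, the ester group, C3 and C7. As drawn, no bond breaks.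

The forecaster reasoned that the barrier would come only from bending both partners toward the ring and from the partial loss of their pi systems. It thought that the developing sigma bonds would offset part of this cost. The forecaster argued that a small dipole meeting an alkene that carries an ester group and a bromine should pass easily. It expected the barrier to be pushed up somewhat by the heavy substitution at the alkene carbon that receives the carbon terminus of the dipole. On the geometry, the forecaster pictured oxygen reaching the methylene end with ease, and it pictured the carbon terminus approaching the substituted carbon with more trouble. The carbon-oxygen distance was therefore guessed to be the shorter of the two at the saddle point. Both distances were expected to be long still, and the forecaster concluded that the ring would be unclosed and the transition state early.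

The geometry comes first. In the calculation the path runs in one stage. The optimised saddle point has C3-C2 measuring 2.20 Å at the transition state, against C3-C2 measuring 1.50 Å at the product end of the path. The blind forecast of 2.30 Å for C3-C2 at the transition state was 0.10 Å too long, which counts as a hit. The other new contact appears as O9-C7 measuring 2.20 Å, and the ring when closed has O9-C7 measuring 1.44 Å at the product end of the path. On the carbon-oxygen distance, the blind forecast of 2.15 Å for O9-C7 at the transition state was 0.05 Å too short, which counts as a hit.

How far the bonding has moved at that point is a separate question from distance, and for it the charges are IAO charges and the bond orders are of Wiberg's kind, in the IAO basis, at B3LYP-D3(BJ)/def2-SVP. By that count C3-C2 has made 29% of its change in bond order at the transition state, and O9-C7 has made 31% of its change in bond order. The alkene bond appears as C2-C7 with a bond order of 1.56, and within partner A one finds C3-N5 with a bond order of 2.16 and N5-O9 with a bond order of 1.41. The exchange of charge between the two molecules can be stated too: partner A has given up 0.03 e of charge at the transition state. As to where the saddle point lies along the path, the blind forecast that the transition state would be early holds: the saddle point is early.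

The energies remain, and a convention is needed for them: unless something else is named, an energy here is an electronic energy at ωB97M-V/def2-TZVP on geometries from B3LYP-D3(BJ)/def2-SVP in the gas phase, and a barrier is counted from the complex of the two partners. The ring closure comes with a -43.2 kcal/mol reaction energy in electronic energy between the minima at the two ends of the path at ωB97M-V/def2-TZVP//B3LYP-D3(BJ)/def2-SVP in the gas phase. The height of the saddle point depends on the functional chosen. On the same geometries one functional yields a barrier of 15.7 kcal/mol in electronic energy above the complex of the two partners at B3LYP-D3(BJ)/def2-SVP in the gas phase. Another yields a barrier of 20.0 kcal/mol in electronic energy above the complex of the two partners at ωB97X-D/def2-TZVP//B3LYP-D3(BJ)/def2-SVP in the gas phase. The reference value of this discussion is a barrier of 18.0 kcal/mol in electronic energy above the complex of the two partners at ωB97M-V/def2-TZVP//B3LYP-D3(BJ)/def2-SVP in the gas phase. The blind forecast of 13.0 kcal/mol for the barrier in electronic energy above the complex of the two partners at ωB97M-V/def2-TZVP//B3LYP-D3(BJ)/def2-SVP in the gas phase was 5.0 kcal/mol too low.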